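`C[C:1]#[N+:5][O-:3].CCO[C:4]#[CH:7]`

Four additions to one nitrile oxide make up this case, and the structures already say where the variation sits. The nitrile oxide `C[C:1]#[N+:5][O-:3]` is common to all of them: C1 carries a methyl group and is bonded to N5, and N5 is bonded to O3. Its partner is in each case a terminal alkyne, with a hydrogen on C7 and the varied group on C4. For the ethoxy member the reaction is drawn as `C[C:1]#[N+:5][O-:3].CCO[C:4]#[CH:7]>>CCO[c:4]1[o:3][n:5][c:1](C)[cH:7]1`. Two bonds form in it, C1-C7 and O3-C4, and the reacting atoms C1, N5, O3, C4 and C7 make a ring of five atoms at the transition state. All four members are drawn with this same orientation. In each product, such as `CCO[c:4]1[cH:7][c:1](C)[n:5][o:3]1`, the methyl group stays on C1, beside N5, and the varied group stays on C4, beside O3.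

What differs is the atom through which the group is tied to C4. In the alkyne of the ethoxy member, `[CH:7]#[C:4]OCC`, that atom is an oxygen, which carries the ethyl chain. In the alkyne of the dimethoxyboryl member, `[CH:7]#[C:4]B(OC)OC`, it is a boron, which carries two methoxy groups. In the alkynes of the methoxymethyl member, `[CH:7]#[C:4]COC`, and the cyclopropyl member, `[CH:7]#[C:4]C1CC1`, it is a carbon. The methoxymethyl group has a methylene carbon there, with its oxygen one atom further out, and the cyclopropyl group has a ring carbon there and holds no atom other than carbon and hydrogen. By the atom on C4 the members thus fall into three groups: oxygen, boron, and carbon for the remaining pair.

From the structures alone, one would expect the ranking to turn on how each group polarizes the triple bond and how it copes with charge developing at C4. The forecaster reasoned that groups feeding electron density into C4 should lower the barrier. It argued that such groups would also raise the occupied frontier level of the alkyne toward the empty one of the nitrile oxide. The forecaster reasoned that the ethoxy oxygen would pass a lone pair directly into the triple bond, and that this member should have the lowest barrier. The cyclopropyl group was thought to be a weaker donor that could still conjugate through its bent bonds, and the forecaster expected it to come next. The forecaster argued that the dimethoxyboryl group would pull density out of the triple bond through the empty orbital on boron, and that this would put the electrophilic character on C7; it expected this member to stand third. The forecaster judged that the methoxymethyl group would neither conjugate nor activate, and that this member should have the highest barrier.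

Now the heights of the barriers. For the numbers that come from here on, energies are given in electronic energy at ωB97M-V/def2-TZVP//B3LYP-D3(BJ)/def2-SVP in the gas phase and a barrier is counted from the separated molecules, unless something else is named.

The blind forecast that the barriers would rise in the order the ethoxy member, the cyclopropyl member, the dimethoxyboryl member and the methoxymethyl member does not hold: in rising order of the barrier in electronic energy above the separated molecules at ωB97M-V/def2-TZVP//B3LYP-D3(BJ)/def2-SVP in the gas phase: the dimethoxyboryl member, 11.7 kcal/mol; the methoxymethyl member, 13.3 kcal/mol, and the ethoxy member, 13.5 kcal/mol, about the same; the cyclopropyl member, 15.2 kcal/mol.

Across the series the calculation finds a range of 3.5 kcal/mol between the lowest and the highest value of the barrier in electronic energy above the separated molecules at ωB97M-V/def2-TZVP//B3LYP-D3(BJ)/def2-SVP in the gas phase in the series.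

The functional used for the geometries provides a second set of barriers. It assigns an 8.3 kcal/mol barrier in electronic energy above the separated molecules at B3LYP-D3(BJ)/def2-SVP in the gas phase for the ethoxy member. Next comes a 9.3 kcal/mol barrier in electronic energy above the separated molecules at B3LYP-D3(BJ)/def2-SVP in the gas phase for the methoxymethyl member. Alongside stands a 6.5 kcal/mol barrier in electronic energy above the separated molecules at B3LYP-D3(BJ)/def2-SVP in the gas phase for the dimethoxyboryl member. The same set contains an 11.2 kcal/mol barrier in electronic energy above the separated molecules at B3LYP-D3(BJ)/def2-SVP in the gas phase for the cyclopropyl member. These four span a range of 4.7 kcal/mol between the lowest and the highest value of the barrier in electronic energy above the separated molecules at B3LYP-D3(BJ)/def2-SVP in the gas phase in the series.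

How does the reaction energy run across the four members? In rising order of the reaction energy in electronic energy between the separate, relaxed molecules of the two sides at ωB97M-V/def2-TZVP//B3LYP-D3(BJ)/def2-SVP in the gas phase: the ethoxy member, -93.9 kcal/mol; the cyclopropyl member, -85.9 kcal/mol, and the methoxymethyl member, -85.4 kcal/mol, about the same; the dimethoxyboryl member, -80.1 kcal/mol.

Beyond the energies, the structures at the saddle points can be questioned, and here by bond order is meant the Wiberg bond order in the IAO basis, by charge the IAO charge, at B3LYP-D3(BJ)/def2-SVP. Where on the path do these saddle points stand? The transition state is early in all four members.

How far have the two new bonds come there? C1-C7 has covered 22% of the way to its product bond order at the transition state of the ethoxy member, and O3-C4 has covered 11% of the way to its product bond order. Then, C1-C7 has covered 22% of the way to its product bond order at the transition state of the methoxymethyl member, and O3-C4 has covered 15% of the way to its product bond order. For the boron-bearing alkyne, C1-C7 has covered 24% of the way to its product bond order at the transition state of the dimethoxyboryl member, and O3-C4 has covered 13% of the way to its product bond order. The group with the ring carbon gives the remaining pair: C1-C7 has covered 22% of the way to its product bond order at the transition state of the cyclopropyl member, and O3-C4 has covered 14% of the way to its product bond order.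

Charge offers another comparison between the members. On the carbon that bears the varied group, the transition structures show C4 with a charge of 0.19 e at the transition state of the ethoxy member and C4 with a charge of -0.01 e at the transition state of the methoxymethyl member. The remaining two show C4 with a charge of 0.01 e at the transition state of the cyclopropyl member and C4 with a charge of -0.11 e at the transition state of the dimethoxyboryl member. The carbon of the nitrile oxide, where the methyl group sits, shows C1 with a charge of 0.06 e at the transition state of the ethoxy member and C1 with a charge of 0.05 e at the transition state of the methoxymethyl member. The other two members have C1 with a charge of 0.04 e at the transition state of the cyclopropyl member and C1 with a charge of 0.05 e at the transition state of the dimethoxyboryl member. Turning to the oxygen end of the nitrile oxide, in rising order of the charge on O3 at the transition state: the ethoxy member, -0.40 e; the cyclopropyl member, -0.34 e, and the methoxymethyl member, -0.34 e, and the dimethoxyboryl member, -0.32 e, about the same. At the terminal carbon of the alkyne, in rising order of the charge on C7 at the transition state: the ethoxy member, -0.34 e; the cyclopropyl member, -0.27 e, and the methoxymethyl member, -0.26 e, about the same; the dimethoxyboryl member, -0.22 e.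

One length remains to be looked at, that of the new carbon-carbon bond. In rising order of the length of C1-C7 at the transition state: the dimethoxyboryl member, 2.14 Å, and the ethoxy member, 2.16 Å, about the same; the cyclopropyl member, 2.20 Å, and the methoxymethyl member, 2.20 Å, about the same.

Does the length of C1-C7 at the transition state go along with the barrier?

Among the four members, in every pair that differs in both, the lower barrier in electronic energy above the separated molecules at ωB97M-V/def2-TZVP//B3LYP-D3(BJ)/def2-SVP in the gas phase goes with the shorter C1-C7 distance at the transition state; in two further pairs the barrier differs though that distance does not.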